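`CC(C)[C:2](=[O:1])[N:4](C)[SiH:5](C)C`

Let us start with what is drawn on the board. C2 carries an isopropyl group and is doubly bonded to O1. Its third neighbour is N4. N4 carries a methyl group and the silicon atom Si5, and Si5 in turn carries two methyl groups and one hydrogen. On the left, then, oxygen stands at the end of a double bond and silicon stands on nitrogen. We write the reaction out in full: `CC(C)[C:2](=[O:1])[N:4](C)[SiH:5](C)C>>CC(C)/[C:2]([O:1][SiH:5](C)C)=[N:4]\C`.

The step drawn here, read from left to right, is a 1,3-shift of a silyl group from nitrogen to oxygen.

Reading across the arrow, we can list what must change. Si5-O1 forms and Si5-N4 breaks. C2-O1 drops to a single bond, and N4-C2 rises to a double bond. N4 keeps its methyl group and C2 keeps its isopropyl group. Si5 still carries its two methyl groups and its hydrogen on the right.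

Before any energy, we try the reasoning of a forecaster, who would go by the structures alone. The forecaster pictured silicon bridging N4 and O1 in a single transition state. It reasoned that silicon would expand its coordination readily, so that the making and the breaking of its bonds would be closely coupled. It concluded that no stable intermediate would lie between the two sides and that the path would run in one stage.

The forecaster thought that a lone pair on O1 would already be near silicon in the reactant. It argued that silicon would be electrophilic enough for that contact to develop ahead of the full rupture of Si5-N4. The forecaster also reasoned that N4 would be a competent leaving group once oxygen had engaged silicon. Its conclusion was that Si5-O1 would change earlier and Si5-N4 would break later.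

The forecaster judged that the two sides of the arrow would lie close in energy. A step of that kind should have its transition state near the middle, and the forecaster concluded that it would be central. The forecaster reasoned that the long bonds of silicon and its capacity for extra coordination would make the shift fairly facile. It thought that the isopropyl group and the methyl groups on silicon would not block the process. From that it guessed a figure for the barrier.

Now we turn to the calculation and walk the path from the reactant end. Two conventions go on the board. Energies are given in electronic energy at B3LYP-D3(BJ)/def2-SVP in the gas phase, unless something else is named, and a barrier is counted from the minimum at the reactant end of the path. The bond orders are of Wiberg's kind, in the IAO basis and the charges are IAO charges.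

Take silicon and its two neighbours, oxygen and nitrogen: at 2% of the stretch of the path in which the bonds change the electronic energy at B3LYP-D3(BJ)/def2-SVP in the gas phase is 4.8 kcal/mol above the minimum at the reactant end of the path, with Si5-O1 at 2.51 Å (bond order 0.09), Si5-N4 at 1.82 Å (0.73).

Where along this stretch does the top of the barrier lie? The transition state comes at 43% of the stretch of the path in which the bonds change. Concerning the position of this saddle point, the blind forecast that the transition state would be central holds: judged by how far the bond changes have come, the transition state is central.

Next we want its height written beside the drawing. The climb comes out as a barrier of 14.8 kcal/mol in electronic energy above the minimum at the reactant end of the path at B3LYP-D3(BJ)/def2-SVP in the gas phase. Beside it we write a barrier of 13.0 kcal/mol in electronic energy above the minimum at the reactant end of the path at ωB97M-V/def2-TZVP//B3LYP-D3(BJ)/def2-SVP in the gas phase. On the height, the blind forecast of 22.0 kcal/mol for the barrier in electronic energy above the minimum at the reactant end of the path at B3LYP-D3(BJ)/def2-SVP in the gas phase was 7.2 kcal/mol too high.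

We keep our eyes on the two silicon bonds through the middle of the stretch. Do they change together or one after the other? Si5-O1 is half changed at 40% of the stretch of the path in which the bonds change, and Si5-N4 is half changed at 50% of that stretch. The blind forecast that Si5-O1 would change before Si5-N4 along the path has the numbers leaning in its favour: they put Si5-O1 ahead, though not by enough on every measure for a firm call.

And how many stages does the energy profile pass through between its two ends? The forecast that the path would run in one stage holds: the path has a single stage.

Behind the saddle point, the question is what the two silicon contacts look like at the close of the stretch. We go on past the saddle point and mark the neighbours of silicon again: at 100% of the stretch of the path in which the bonds change the electronic energy at B3LYP-D3(BJ)/def2-SVP in the gas phase is 5.8 kcal/mol above the minimum at the reactant end of the path, with Si5-O1 at 1.74 Å (bond order 0.69), Si5-N4 at 2.63 Å (0.09).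

The point at 100% of that stretch is not the path's end: its energy stands 2.2 kcal/mol above the minimum at the product end of the path. The calculation gives a reaction energy of 3.6 kcal/mol in electronic energy between the minima at the two ends of the path at B3LYP-D3(BJ)/def2-SVP in the gas phase.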